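`c1cc([O:8][C@H:1]2[CH2:4][CH2:3][CH2:5][CH2:6][C@@H:2]2[CH2:7]n2cncc2)c(cc1[N+](=O)[O-])C(F)(F)F`

The saturated carbon ring C1-C4-C3-C5-C6-C2 is the moving part of this molecule: `c1cc([O:8][C@H:1]2[CH2:4][CH2:3][CH2:5][CH2:6][C@@H:2]2[CH2:7]n2cncc2)c(cc1[N+](=O)[O-])C(F)(F)F` O8 on C1 joins the ring to a benzene ring, which carries a nitro group opposite O8 and a trifluoromethyl group next to it. C7 on C2 is a methylene carbon that joins the ring to a nitrogen atom of an imidazole. No bond forms or breaks: this is a cyclohexane ring moving out of its chair. In the chair, O8 on C1 is equatorial and C7 on C2 is equatorial. The source of both energies and geometries is OrbMol v2, a neural network potential.

The forecaster began from the ring's best arrangement, with neither large group suffering axial crowding, and reasoned that leaving this chair should cost about what it costs the parent ring, plus a small penalty. It took the barrier to come mainly from forcing several ring torsions towards eclipsing in a half-chair-like geometry. It judged that the ring should place the flattened segment away from C1 and C2, around C3, C5 and C6 or C4, keeping the C1-C2 bond staggered and the two large groups gauche. Some added strain still seemed likely, since flattening anywhere tightens the substituent torsion or pushes a neighbouring hydrogen against the groups, and it therefore placed the barrier slightly above the plain ring's value. For the end point it pictured a twist-boat with both groups pseudo-equatorial and with strain only mildly different from the unsubstituted case. It also considered that the electron-poor aromatic ring and the imidazole might attract each other, but it saw the gauche relationship persisting and anticipated little net change from that contact.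

A chair stands at the start and a boat-like form at the end. The total pucker of the ring is 0.58 Å in the chair, 0.60 Å in the transition structure and 0.79 Å in the boat-like form. Counting starts at the first minimum, in gas-phase electronic energy. The calculation locates a saddle point 10.7 kcal/mol above the start. The barrier is that of a single starting conformer. On the barrier the forecaster offered 11.0 kcal/mol, which is 0.3 kcal/mol too high. The potential imitates ωB97M-V in def2-TZVPD. Counted from the start, the final form is 5.8 kcal/mol higher. The guess of 6.0 kcal/mol for the end minus the start proved 0.2 kcal/mol too high. That saddle point stands at 4.9 kcal/mol for the reverse step. The step ends short of the opposite chair, which was not computed.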